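In the reaction `FC(F)(F)c1cccc([C:6]2=[CH:3][CH2:8][C:5](=[O:2])[CH2:9]2)c1>>[O+:2]#[C-:5].FC(F)(F)c1cccc([C:6]([CH:3]=[CH2:8])=[CH2:9])c1`, the carbonyl carbon C5 stands between two methylene carbons, C8 and C9, and all three belong to a five-membered ring. The other two ring atoms are C3 and C6, joined by the one carbon-carbon double bond of the ring. C3 carries a hydrogen. C6 carries the benzene ring, and the trifluoromethyl group stands meta to that attachment. C9 links C6 to C5, and C8 links C3 to C5.

What leaves the ring? On the right-hand side, C5 and O2 stand alone as carbon monoxide, a molecule of two atoms. The four remaining ring carbons stay joined as one open chain, in the order C8, C3, C6, C9, and the benzene ring stays on C6.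

Which bonds does C5 give up? It holds two ring bonds, C8-C5 and C9-C5, and both break in this step. No new pair of atoms becomes bonded: every pair joined on the right is already joined on the left.

What happens along the chain? C3-C6 drops to a single bond. C8-C3 rises to a double bond, and C6-C9 rises to a double bond. C8 and C9 are now the two methylene ends of a diene, and the benzene ring sits on C6, one of its two inner carbons.

And the oxygen? C5-O2 is a double bond on the left and rises to a triple bond on the right, where the structure as drawn puts a formal negative charge on C5 and a formal positive charge on O2.

All these changes belong to one step, with one saddle point between the ketone and the two products. How high is that saddle point?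

No structure was relaxed in a solvent: each number there rests on single points at the gas-phase geometries and is set against the gas phase; energies are electronic, at B3LYP-D3(BJ)/def2-SVP, the barrier counted from the minimum at the reactant end of the path; 0.5 kcal/mol or less counts as about the same.

The calculation gives this step a barrier of 54.6 kcal/mol in the gas phase.

The conductor-like model raises the barrier by 2.5 kcal/mol in acetonitrile and raises it by 1.3 kcal/mol in toluene.

SMD raises the barrier by 4.4 kcal/mol in acetonitrile and raises it by 3.4 kcal/mol in toluene.

The two continuum models part most for toluene: SMD gives a barrier 2.1 kcal/mol higher than the conductor-like model.

By charge is meant the IAO charge.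

The labelled atoms are the five ring atoms C3, C5, C6, C8 and C9 and the carbonyl oxygen O2: C8-C5 and C9-C5 break, C8-C3 and C6-C9 rise to double bonds, C3-C6 drops to a single bond, and C5-O2 rises to a triple bond.

At the transition state the labelled atoms bear 0.40 e less charge, signs aside, than at the reactant end of the path.

Take the 7,221 steps computed alike whose labelled atoms bear over 0.10 e less charge, signs aside, at the transition state: in every 100 of them acetonitrile in the conductor-like model lowers the barrier in 31, leaves it about the same in 37 and raises it in 32; this step is among the 32 with the higher barrier; in SMD acetonitrile raises this step's barrier.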